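A synthetic chemist looks first at what hangs on the ring, so start with the substituents in `O=[S:9]1(=O)[CH2:5][C:1](c2ccccc2)=[C:6](C(F)(F)F)[CH2:4]1`. S9 carries two oxygens, each drawn with a double bond, and it is also bonded to two methylene carbons, C5 and C4. C5 is joined to C1, and C1 bears a phenyl group. C4 is joined to C6, and C6 bears a trifluoromethyl group. C1 and C6 are the two carbons of the double bond, so each methylene carbon stands next to a substituted alkene carbon: C5 next to the carbon with the phenyl group, C4 next to the carbon with the trifluoromethyl group. Each methylene carbon has two hydrogens and no substituent of its own. The ring has five members, sulfur and four carbons. The two sides of the ring differ as drawn, one with the phenyl group and the other with the trifluoromethyl group.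

The step as drawn is `O=[S:9]1(=O)[CH2:5][C:1](c2ccccc2)=[C:6](C(F)(F)F)[CH2:4]1>>O=[S:9]=O.FC(F)(F)[C:6]([C:1](c1ccccc1)=[CH2:5])=[CH2:4]`.

As drawn, from left to right, this step is a cheletropic loss of sulfur dioxide from a 3-sulfolene to a diene.

Reading from left to right, the ring opens at sulfur. C5-S9 breaks, and C4-S9 breaks in the same step. S9 leaves with its two oxygens as sulfur dioxide, `O=S=O`. The four ring carbons stay bonded to one another as an open chain running C5, C1, C6, C4. Within that chain the bonding is rearranged. C5-C1 rises to a double bond. C6-C4 rises to a double bond. C1-C6 drops to a single bond. The one double bond of the reactant between the two substituted carbons is thus replaced by two double bonds, each reaching out to a former methylene carbon. The carbon product is the diene `[CH2:5]=[C:1]([C:6](=[CH2:4])C(F)(F)F)c1ccccc1`. The phenyl group stays on C1 and the trifluoromethyl group stays on C6, so both substituents sit on the two inner carbons of the diene. C5 and C4 stand at its two ends, each still carrying its two hydrogens.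

Counted from the minimum at the reactant end of the path, the energies are electronic, at B3LYP-D3(BJ)/def2-SVP in the gas phase; how far a bond has come is measured by the share made of its change in Wiberg bond order from end to end of the path. This step's barrier is 20.3 kcal/mol and its reaction energy +0.9 kcal/mol. The saddle point in numbers: C5-S9 2.18 Å (bond order 0.42) and C4-S9 2.45 Å (bond order 0.28). There the two breaking bonds have come 54% of their way on the mean; in its class, 408 steps computed alike, the median is 54% and eight of ten lie between 50% and 58%: this step lies inside that span. Halved at the median of their reaction energies, +1.1 kcal/mol, these steps show a median of 54% at the saddle points of the half with the lower reaction energies and of 55% in the other half: within a point of each other: in this class the two halves do not part; this step is of the half with the lower reaction energies. Its class beside two others computed alike, in the order of their median reaction energies; each gives that median and the median of how far the bonds have come at the saddle points: 223 steps of the kind a 1,3-dipolar cycloaddition of a nitrone to an alkyne: -43.3 kcal/mol, 31%; 174 steps of the kind a 6 pi electrocyclic ring closure: -22.7 kcal/mol, 40%; this step's own class, 408 steps: +1.1 kcal/mol, 54%. A next step of this step's class has 4 points to allow for around the class's median: eight of ten or more of its steps keep within that. Oxidised sulfur needs a larger basis than def2-SVP. With the geometries unchanged, a better level, ωB97M-V/def2-TZVP, gives this step a barrier of 34.6 kcal/mol and a reaction energy of +12.8 kcal/mol. At ωB97M-V/def2-TZVP the median reaction energy for this step's class would be about +14 kcal/mol in place of +1.1 kcal/mol.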